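`O=C(C(F)(F)F)[C:4]1=[CH:10][C@H:9]2[CH:5]=[CH:7][C@@H:11]1[CH2:1][CH2:8]2`

On the drawing, a ketone carbonyl bearing a trifluoromethyl group sits on C4, an alkene carbon of a bicyclic skeleton, and C4 is bonded directly to the bridgehead carbon C11: `O=C(C(F)(F)F)[C:4]1=[CH:10][C@H:9]2[CH:5]=[CH:7][C@@H:11]1[CH2:1][CH2:8]2>>O=C(C(F)(F)F)[c:4]1[cH:10][cH:9][cH:5][cH:7][cH:11]1.[CH2:1]=[CH2:8]`. As drawn, from left to right, this step is a retro-Diels-Alder loss of an alkene from a bicyclooctadiene to an arene. The reactant has two bridgehead carbons, C9 and C11, each with one hydrogen, and three two-carbon bridges link them. One bridge is C10 and C4, joined by a double bond, with a hydrogen on C10 and the ketone on C4. The second is C5 and C7, also joined by a double bond, with one hydrogen on each. The third is C8 and C1, two methylene carbons joined by a single bond, with C8 on C9 and C1 on C11. The bonds C9-C8 and C11-C1 break, and C1-C8 rises to a double bond, giving ethylene. The six carbons C4, C10, C9, C5, C7 and C11 make up the benzene ring of the product. All barriers rest on electronic energies from B3LYP-D3(BJ)/def2-SVP; a solvent model enters by single points alone, on the geometries optimised in the gas phase; barriers are heights above the reactant at its lowest located minimum. The barrier of this step is 29.0 kcal/mol in the gas phase, 28.7 kcal/mol in a conductor-like polarizable continuum model of toluene, and the shift is -0.3 kcal/mol. Across the 158 steps counted in this class, eight of ten shifts lie from -0.6 kcal/mol to -0.1 kcal/mol, around a median of -0.4 kcal/mol; this step, itself counted, lies within that span. Where a further step of this class comes in, to get the barrier in the conductor-like model of toluene, take 0.4 kcal/mol off the one in the gas phase, the margin being 0.3 kcal/mol, the farthest that the span runs from its median; no error of a continuum model is in that margin, only the spread of the shift; with 0.3 kcal/mol of margin on 0.4 kcal/mol, eight cases of ten share the sign of the shift, while its size runs from -0.6 kcal/mol to -0.1 kcal/mol. Taking this step as the case, 29.0 kcal/mol less 0.4 kcal/mol is 28.6 kcal/mol; the barrier computed in the conductor-like model of toluene is 28.7 kcal/mol; the gap, 0.1 kcal/mol, lies inside the margin; had nothing been taken off, 0.3 kcal/mol would lie between the two.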